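`F[C:9]1=[CH:4][CH2:5][CH:7]=[CH:3][CH2:11]1>>F[c:9]1[cH:4][cH:5][cH:7][cH:3][cH:11]1.[H][H]`

`O=[N+]([O-])c1ccc([C:9]2=[CH:4][CH2:5][CH:7]=[CH:3][CH2:11]2)cc1>>O=[N+]([O-])c1ccc(-[c:9]2[cH:4][cH:5][cH:7][cH:3][cH:11]2)cc1.[H][H]`

As drawn, from left to right, either reaction is a loss of dihydrogen from a cyclohexa-1,4-diene to an arene.

In the fluoro member and the 4-nitrophenyl member alike, the reacting ring is a six-membered carbon ring, and its atoms carry the same labels. In sequence around the ring they are C9, C4, C5, C7, C3 and C11, with double bonds drawn at C4-C9 and C3-C7. C5 and C11 are the two methylene carbons, each with two hydrogens, and two ring atoms separate them on either side. One hydrogen on C5 is named H5, and one on C11 is named H11. In both reactions the H5-C5 bond breaks, the C11-H11 bond breaks, and the new H5-H11 bond forms. C5 and C11 each retain one hydrogen, and the ring is drawn as an arene in the product.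

The one group that is changed stands on C9. In the fluoro member, C9 bears a fluorine atom. In the 4-nitrophenyl member, C9 bears a benzene ring joined through a carbon-carbon bond, with a nitro group on the ring carbon opposite that link. C9 carries no hydrogen and is bonded directly to C11, and it lies two bonds from C5. The group sits next to a reacting atom. The products are fluorobenzene and dihydrogen from the fluoro member, and a nitrobiphenyl and dihydrogen from the 4-nitrophenyl member.

Gaps of 1.0 kcal/mol or less are left uncalled; the two barriers have the same kind of zero: the reactant at its lowest located minimum; all barriers here are electronic energies from one level, B3LYP-D3(BJ)/def2-SVP; one set of geometries, from the gas phase, serves both media.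

In the gas phase the calculation gives 50.2 kcal/mol for the fluoro member and 46.2 kcal/mol for the 4-nitrophenyl member; between the two lies a gap of 4.0 kcal/mol, the 4-nitrophenyl member being the lower.

The fluoro member's barrier stands at 50.0 kcal/mol and the 4-nitrophenyl member's at 46.0 kcal/mol in a conductor-like polarizable continuum model of acetonitrile: the two lie 4.0 kcal/mol apart, and the 4-nitrophenyl member has the lower barrier.

Between the gas phase and the conductor-like model of acetonitrile the two barriers move by -0.2 kcal/mol (the fluoro member) and -0.2 kcal/mol (the 4-nitrophenyl member): taken as the 4-nitrophenyl member's barrier less the fluoro member's, the gap is -4.0 kcal/mol before the change and after, the same to the tenth.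

Taking the counted pairs of the class together, 107 pairs of 71 reactions, the same change of medium moves a barrier by 0.3 kcal/mol in the median and a pair's gap by 0.1 kcal/mol, sizes without sign; eight of ten gaps move by 0.2 kcal/mol or less; of the 45 pairs with a called gap in the gas phase the order is the same in the conductor-like model of acetonitrile for 44, the other way round for none and too close to call for 1; the class's count takes in this pair too.

For a further pair of this class, the gap in the conductor-like model of acetonitrile is usually found within 0.2 kcal/mol of the gap in the gas phase; against a gap's 0.1 kcal/mol, a barrier's own median move is 0.3 kcal/mol: twice as much or more; how true the continuum model is lies outside these numbers.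

For this pair the gap's move is 0.0 kcal/mol: within the 0.2 kcal/mol that covers eight cases of ten; the order of the two holds, with the 4-nitrophenyl member the lower in the gas phase as in the conductor-like model of acetonitrile.

How often such an estimate holds was counted on some computed cases of the class; for further cases it may hold less often.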